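Which bonds change in the step `[CH:4]#[N+:9][CH2-:5].CC(=O)OC[C:3]1=[CH:7]CCC1>>CC(=O)OC[C@@:3]12CCC[C@@H:7]1[CH:4]=[N:9][CH2:5]2`, and how does its computed barrier stand within its class?

One molecule is a chain of three heavy atoms: C4 bears one hydrogen and a triple bond to N9, which carries the formal positive charge, and C5, a methylene carbon on N9, carries the formal negative charge. The other molecule is a cyclopentene whose double bond runs from C3 to C7; C7 bears one hydrogen, and C3 bears a methylene group that ends in an acetate ester.

The step drawn here, read from left to right, is a 1,3-dipolar cycloaddition of a nitrile ylide to an alkene.

Two bonds form. C4-C7 forms between the hydrogen-bearing end of the ylide and the ring carbon with its hydrogen. C5-C3 forms between the methylene end of the ylide and the ring carbon with the ester side chain. C7-C3 drops to a single bond. The triple bond of the ylide appears in the product as a carbon-nitrogen double bond between C4 and N9, and the formal charges at N9 and C5 are gone. The new ring holds five atoms, C3, C7, C4, N9 and C5, and shares C3 and C7 with the carbocycle. C3 and C7 are both drawn as stereocentres.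

Barriers are told in electronic energy, at B3LYP-D3(BJ)/def2-SVP; no structure was relaxed in a solvent model: each such model acts on the gas-phase geometries as they are; barriers are heights above the separated molecules. The barrier of this step is 4.0 kcal/mol in the gas phase, 6.0 kcal/mol in a conductor-like polarizable continuum model of acetonitrile, and the shift is +2.0 kcal/mol. With 166 steps of this class counted, the barrier shifts by a median of +1.8 kcal/mol, in eight of ten steps by +0.8 kcal/mol to +2.7 kcal/mol; this step, itself counted, lies within that span. Where a further step of this class comes in, the estimate of the barrier in the conductor-like model of acetonitrile is the value in the gas phase plus 1.8 kcal/mol, the margin being 1.0 kcal/mol, the farthest that the span runs from its median; the margin tells how well the one medium's barrier can stand in for the other's, nothing on the continuum model's accuracy; more than half of the median shift is margin here (1.0 kcal/mol of 1.8 kcal/mol): the direction carries to a further step, the size much less so. With this step's own numbers the rule reads 4.0 kcal/mol plus 1.8 kcal/mol, or 5.8 kcal/mol, beside 6.0 kcal/mol computed in the conductor-like model of acetonitrile; the gap, 0.2 kcal/mol, lies inside the margin; had nothing been added, 2.0 kcal/mol would lie between the two.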